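I start at the reactant end, with both molecules as drawn and every bond still as the left side has it. Here is the step: `C1CC1/[CH:8]=[S+:6]/[O-:2].FC(F)(F)[C:3]#[CH:4]>>FC(F)(F)[C:3]1=[CH:4][C@@H:8](C2CC2)[S:6][O:2]1`.

As drawn, from left to right, this step is a 1,3-dipolar cycloaddition of a sulfine (a thiocarbonyl oxide) to an alkyne.

I take the left side atom by atom. C8 carries one hydrogen and the cyclopropyl group. C8 is double-bonded to S6. S6 carries the formal plus charge. O2 is bonded to S6 and carries the formal minus charge. So I have a chain of three atoms: C8, S6, O2, with S6 in the middle. In the other molecule, a triple bond joins C3 and C4. C3 carries the trifluoromethyl group, and C4 carries a hydrogen.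

Now the right side. I count a ring of five atoms: O2, S6, C8, C4, C3. The formal charges are gone. C8 keeps its hydrogen and its cyclopropyl group. C3 keeps the trifluoromethyl group and now holds O2. C4 keeps its hydrogen and now holds C8.

That fixes the connections. Each end of the chain goes to one end of the triple bond: C8 to C4, the carbon with the hydrogen, and O2 to C3, the carbon with the trifluoromethyl group. S6 takes no new bond. Two bonds form: C8-C4 and O2-C3. C8-S6 drops to a single bond. C4-C3 drops to a double bond.

I am left with three open questions. Where on the path does the transition state lie? How high is the barrier? Do C8-C4 and O2-C3 change together or one after the other? I leave all three open and walk the path.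

Energies are given in electronic energy at B3LYP-D3(BJ)/def2-SVP in the gas phase, unless something else is named, and a barrier is counted from the complex of the two partners. The bond orders are of Wiberg's kind, in the IAO basis.

What I look at now is the gap at each new bond, and the bond order across it. At 3% of the stretch of the path in which the bonds change the electronic energy at B3LYP-D3(BJ)/def2-SVP in the gas phase is 5.8 kcal/mol above the complex of the two partners, with C8-C4 at 2.66 Å (bond order 0.06), O2-C3 at 2.46 Å (0.07).

Next I want the top of the climb. Where is it? The transition state lies at 40% of the stretch of the path in which the bonds change. Judged by how far the bond changes have come, the transition state is early.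

How high is that top? The calculation gives a barrier of 13.0 kcal/mol in electronic energy above the complex of the two partners at B3LYP-D3(BJ)/def2-SVP in the gas phase. The second level gives a barrier of 20.2 kcal/mol in electronic energy above the complex of the two partners at ωB97M-V/def2-TZVP//B3LYP-D3(BJ)/def2-SVP in the gas phase.

I go on along the path and look at the same two gaps again, with their bond orders beside them. At 49% of the stretch of the path in which the bonds change the electronic energy at B3LYP-D3(BJ)/def2-SVP in the gas phase is 11.5 kcal/mol above the complex of the two partners, with C8-C4 at 2.16 Å (bond order 0.47), O2-C3 at 1.99 Å (0.43).

One check remains. At 49% of that stretch the path is not yet at its end: the energy there lies 76.1 kcal/mol above the minimum at the product end of the path. For the whole step, the calculation finds a reaction energy of -64.6 kcal/mol in electronic energy between the minima at the two ends of the path at B3LYP-D3(BJ)/def2-SVP in the gas phase.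

Do the two new bonds change together or one after the other? C8-C4 reaches half of its change at 52% of the stretch of the path in which the bonds change, and O2-C3 reaches half of its change at 56% of that stretch.

And the shape of the whole path? The path runs in one stage. Oxidised sulfur needs a larger basis than def2-SVP. On the same geometries the more reliable ωB97M-V/def2-TZVP gives this step a reaction energy of -55.1 kcal/mol.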